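Bonds to make, break or reorder in `CC(=O)O[C:8]1=[CH:6][C@H:1](C)[O:2]1>>CC(=O)O[C:8](/[CH:6]=[CH:1]/C)=[O:2]`: O2-C1, O2-C8, C6-C1 and C8-C6.

As drawn, from left to right, this step is a four-electron ring opening of a 2H-oxete.

Start with the reactant, `CC(=O)O[C:8]1=[CH:6][C@H:1](C)[O:2]1`. It is built on a four-membered ring of three carbons and one oxygen. Going round the ring: C8, C6, C1, O2, and back to C8. The ring's double bond is drawn between C8 and C6, and O2 is singly bonded to C1 and to C8.

Now what sits at each reacting atom. C1 is the saturated ring carbon: it bears a methyl group and one hydrogen, and it is the stereocentre of the molecule as drawn. C6 bears one hydrogen. C8 bears no hydrogen; its substituent outside the ring is an acetoxy group, attached through the ester oxygen. That group's own carbonyl and its methyl group are spectators here, with no bond on the list of changes.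

Bond by bond, then. O2-C1 breaks, and this is the one bond lost outright. The ring is open from that point on. O2-C8 rises to a double bond. C6-C1 rises to a double bond. C8-C6 drops to a single bond. No pair of atoms that was unbonded in the reactant ends up bonded, so the whole step is one cleavage plus a shift of double bonds along the same chain of atoms.

The product, `C/[CH:1]=[CH:6]/[C:8](=[O:2])OC(C)=O`, is an open-chain mixed anhydride. What is new in it: a carbonyl at C8, with O2 as its terminal oxygen, and a trans double bond between C6 and C1, with the methyl group on C1. The stereocentre at C1 is gone.

Counted from the reactant at its lowest located minimum; in this class one molecule passes through the saddle point; all at B3LYP-D3(BJ)/def2-SVP, geometries and harmonic frequencies too, as an ideal gas at 298.15 K and 1 atm.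

The Gibbs free energy of activation is the electronic barrier plus the changes in zero-point energy and thermal enthalpy, plus the entropy term, which is minus the temperature times the change in entropy.

The barrier goes from 19.2 kcal/mol in electronic energy to 16.4 kcal/mol in free energy: by -2.8 kcal/mol.

The entropy term alone comes to -1.1 kcal/mol: a single molecule keeps its translation and nearly all its rotation on the way to the saddle point.

Over 212 counted reactions of the class: a median of -1.9 kcal/mol, -2.6 kcal/mol to -1.0 kcal/mol for four in five; here it lies under that range.

Among these reactions a correction of -1.9 kcal/mol brought the electronic barrier to the one in free energy, within a margin of 0.9 kcal/mol, in at least four cases in five.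

Here: 19.2 kcal/mol less 1.9 kcal/mol leaves 17.3 kcal/mol, against 16.4 kcal/mol computed: 0.9 kcal/mol apart, inside the margin; the margin is the longer of that range's two sides from the median, so a reaction beyond the end nearer the median can still lie inside it.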